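As drawn, `C/[N:2]=[N+:3](\C)[N-:8]C(=O)CC#N.FC(F)[C:1]#[CH:7]>>C[N:2]1[N:3](C)[N:8](C(=O)CC#N)[CH:7]=[C:1]1C(F)F` places a methyl group on N2, a methyl group and the formal positive charge on N3, and the formal negative charge and a cyanoacetyl group on N8. On the other partner, C1 bears the difluoromethyl group and C7 bears a hydrogen at the end of the triple bond. The step drawn here, read from left to right, is a 1,3-dipolar cycloaddition of an azimine to an alkyne. Two bonds form, N2-C1 and N8-C7, and the product holds a five-membered ring of N2, N3, N8, C7 and C1. In that ring, N2-N3 drops to a single bond and C1-C7 drops from a triple to a double bond.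

The forecaster pictured the dipole as high in energy and reactive, and it thought that the acyl group on N8 would temper the nucleophilicity of that end. It assumed that the difluoromethyl group would activate the alkyne. The forecaster argued that the linear triple bond should demand distortion, and that the methyl groups should add a further cost near N2-C1. It concluded that the barrier would come from a balance of the reactive dipole against these penalties. The forecaster reasoned that two strong sigma bonds would form at the expense of the alkyne's pi bond and the dipole's pi component. It thought that conversion of the charge-separated dipole into neutral nitrogen-nitrogen single bonds would stabilize the system. It expected three adjacent nitrogens to weaken the product, and it still expected a reaction that releases energy.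

The level is ωB97M-V/def2-TZVP//B3LYP-D3(BJ)/def2-SVP in the gas phase and the energies are given in electronic energy, unless something else is named; a barrier is counted from the separated molecules. The calculation gives an 8.4 kcal/mol barrier in electronic energy above the separated molecules at ωB97M-V/def2-TZVP//B3LYP-D3(BJ)/def2-SVP in the gas phase. The blind forecast of 17.0 kcal/mol for the barrier in electronic energy above the separated molecules at ωB97M-V/def2-TZVP//B3LYP-D3(BJ)/def2-SVP in the gas phase came out 8.6 kcal/mol too high.

Each further kind of energy attaches another number to the same saddle point. Zero-point energy brings a 9.4 kcal/mol barrier in electronic energy with zero-point energy above the separated molecules at ωB97M-V/def2-TZVP//B3LYP-D3(BJ)/def2-SVP in the gas phase. Enthalpy brings a 9.0 kcal/mol barrier in enthalpy above the separated molecules at ωB97M-V/def2-TZVP//B3LYP-D3(BJ)/def2-SVP in the gas phase. The free energy comes to a 22.0 kcal/mol barrier in free energy (harmonic, 1 atm) above the separated molecules at ωB97M-V/def2-TZVP//B3LYP-D3(BJ)/def2-SVP in the gas phase. With the low modes treated separately, the step has a 23.1 kcal/mol barrier in free energy (low modes after Grimme, 1 atm) above the separated molecules at ωB97M-V/def2-TZVP//B3LYP-D3(BJ)/def2-SVP in the gas phase. The standard state of a free energy for dissolved species is a fixed reference concentration of each species, the molar one, in place of a reference pressure of the gas. On that footing the step shows a 20.1 kcal/mol barrier in free energy (harmonic, 1 M) above the separated molecules at ωB97M-V/def2-TZVP//B3LYP-D3(BJ)/def2-SVP in the gas phase. With the separate low-mode treatment it shows a 21.2 kcal/mol barrier in free energy (low modes after Grimme, 1 M) above the separated molecules at ωB97M-V/def2-TZVP//B3LYP-D3(BJ)/def2-SVP in the gas phase.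

The level of theory can be varied on fixed structures: on the geometries optimised at B3LYP-D3(BJ)/def2-SVP, the saddle point's and those of the minima on both sides, the barrier in electronic energy above the separated molecules in the gas phase comes to 2.5 kcal/mol at B3LYP-D3(BJ)/def2-SVP, 9.8 kcal/mol at B3LYP/6-31G(d), 9.2 kcal/mol at M06-2X/def2-TZVP, 8.6 kcal/mol at ωB97X-D/6-311+G(d,p) and 8.4 kcal/mol at ωB97M-V/def2-TZVP. Set against B3LYP-D3(BJ)/def2-SVP, B3LYP/6-31G(d)//B3LYP-D3(BJ)/def2-SVP raises the barrier, counted from the separated molecules, by 7.3 kcal/mol, both in electronic energy in the gas phase. Likewise, set against B3LYP-D3(BJ)/def2-SVP, M06-2X/def2-TZVP//B3LYP-D3(BJ)/def2-SVP raises the barrier, counted from the separated molecules, by 6.7 kcal/mol, both in electronic energy in the gas phase. In the same way, set against B3LYP-D3(BJ)/def2-SVP, ωB97X-D/6-311+G(d,p)//B3LYP-D3(BJ)/def2-SVP raises the barrier, counted from the separated molecules, by 6.1 kcal/mol, both in electronic energy in the gas phase.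

The step shows a -51.1 kcal/mol reaction energy in electronic energy between the minima at the two ends of the path at ωB97M-V/def2-TZVP//B3LYP-D3(BJ)/def2-SVP in the gas phase. It likewise shows a -50.1 kcal/mol reaction energy in electronic energy between the minima at the two ends of the path at B3LYP-D3(BJ)/def2-SVP in the gas phase. It also has a -64.8 kcal/mol reaction energy in electronic energy between the separate, relaxed molecules of the two sides at ωB97M-V/def2-TZVP//B3LYP-D3(BJ)/def2-SVP in the gas phase. The blind forecast of -45.0 kcal/mol for the reaction energy in electronic energy between the separate, relaxed molecules of the two sides at ωB97M-V/def2-TZVP//B3LYP-D3(BJ)/def2-SVP in the gas phase came out 19.8 kcal/mol too high.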